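The forecaster had before it only the drawn structures, the list of bonds that change, and the method to be used; it had no energy, no geometry and no population analysis of any kind. The structures are these: partner A is `[H][H]`, which bears Ha and Hb, and partner B is `[H]/N=C1/C[C:1](=O)[N:5]1C`, which bears C1 and N5. In partner B a ring of four atoms is drawn, in which N5 carries a methyl group and is joined both to the carbonyl carbon C1 and to the carbon of the imine group. The product `[H]/N=C(/C[CH:1]=O)[NH:5]C` is an open chain. N5-C1 breaks and Hb-Ha breaks, while C1-Ha forms and N5-Hb forms, and the reacting atoms close a ring of four atoms at the saddle point.

From this the forecaster reasoned that the step would be costly, since the bond between the two hydrogen atoms was thought to be hard to break and the overlap in so small a transition ring was expected to be poor. It reasoned further that opening the small ring of partner B should release energy and should pull the barrier down. The forecaster argued that the carbonyl oxygen next to C1 and the imine carbon next to N5 could stabilise partial charges as they develop, and that this too should soften the cost. For the geometry, the forecaster pictured both breaking bonds as stretched to an intermediate degree. The forecaster concluded that the saddle point would lie centrally, because bond breaking and bond forming were both expected to stand at intermediate stages and the energy released was expected to keep the saddle from drifting toward the product.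

Turning to the optimised geometry, the hydrogen molecule begins with Hb-Ha measuring 0.76 Å at the reactant end of the path, and the saddle point has Hb-Ha measuring 0.96 Å at the transition state. The forecast of 1.10 Å for Hb-Ha is 0.14 Å longer than the calculated value and counts as a hit. The ring bond of partner B starts with N5-C1 measuring 1.40 Å at the reactant end of the path and is found with N5-C1 measuring 1.88 Å at the transition state. For this second distance, the forecast of 2.00 Å for N5-C1 is 0.12 Å longer than the calculated value and counts as a hit. The two new bonds appear with C1-Ha measuring 1.60 Å and N5-Hb measuring 1.42 Å.

How far each bond has come is a question for the population analysis; by bond order is meant the Wiberg bond order in the IAO basis, by charge the IAO charge, at B3LYP-D3(BJ)/def2-SVP. Among the breaking bonds, Hb-Ha has covered 57% of the way to its product bond order at the transition state and N5-C1 has covered 58% of the way to its product bond order. Among the forming bonds, C1-Ha has covered 34% of the way to its product bond order and N5-Hb has covered 35% of the way to its product bond order. Over the whole set, the four forming and breaking bonds have made 46% of their change in bond order on average, and the calculation assigns a synchronicity of 0.83 at the transition state. As to where the saddle point lies on the path, the blind forecast that the transition state would be central holds: the transition state is central.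

There remains the height of the saddle point. As a convention, barriers are counted from the separated molecules; unless something else is named they are given in electronic energy, in the gas phase, at M06-2X/def2-TZVP//B3LYP-D3(BJ)/def2-SVP. A decomposition is available at the level of the geometry: the 11.3 kcal/mol of electronic energy to distort partner A, the 40.8 kcal/mol of electronic energy to distort partner B and the electronic interaction energy of 11.4 kcal/mol between them add up to the barrier of 63.5 kcal/mol in electronic energy above the separated molecules at B3LYP-D3(BJ)/def2-SVP in the gas phase. The refined single-point energy yields a barrier in electronic energy above the separated molecules at M06-2X/def2-TZVP//B3LYP-D3(BJ)/def2-SVP in the gas phase that comes to 70.2 kcal/mol. Against that figure, the blind forecast of 62.0 kcal/mol for the barrier in electronic energy above the separated molecules at M06-2X/def2-TZVP//B3LYP-D3(BJ)/def2-SVP in the gas phase lies 8.2 kcal/mol under the calculated value.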